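Note to self on the ylide pair. In `C/[N+:3]([CH2-:10])=[CH:8]/[C:6](C)=[O:7]` the drawing has a formal minus on the bare methylene end C10, a formal plus on N3, which also carries a methyl group, and a double bond from N3 to C8. C8 carries one hydrogen and the acetyl group, joined through C6, with its carbonyl C6-O7. The partner is `c1coc([C:5]#[CH:4])n1`: C4 bears a hydrogen, C5 bears the oxazole ring, and C4-C5 is drawn triple. The whole step as drawn: `C/[N+:3]([CH2-:10])=[CH:8]/[C:6](C)=[O:7].c1coc([C:5]#[CH:4])n1>>C[N:3]1[CH2:10][C:5](c2ncco2)=[CH:4][C@@H:8]1[C:6](C)=[O:7]`. C8-C4 and C10-C5 form, and the product ring has five atoms: N3, C10, C5, C4 and C8. C4-C5 is drawn double there, and N3-C8 drops to a single bond. The second member is `[CH2-:10]/[N+:3](C)=[CH:8]\C(C)C` with the same partner. Only the group on C8 differs: isopropyl for acetyl. That puts the change directly on an atom that gains a bond.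

The forecaster reasoned that the acetyl carbonyl would conjugate with the ylide and push the separated reactant down. It thought the acetyl group would also worsen the orbital match with the alkyne and drain charge from C8. The forecaster judged that the isopropyl group would neither conjugate nor withdraw. It expected that ylide to stay a high-lying, reactive dipole. The forecaster expected the isopropyl member to have the lower barrier, and it guessed a definite size for the gap.

Unless something else is named, barriers are counted from the separated molecules and given in electronic energy, in the gas phase, at ωB97M-V/def2-TZVP//B3LYP-D3(BJ)/def2-SVP. First the direction of the computed effect. The blind forecast that the isopropyl member would have the lower barrier holds: the barrier in electronic energy above the separated molecules at ωB97M-V/def2-TZVP//B3LYP-D3(BJ)/def2-SVP in the gas phase for the isopropyl member, -3.4 kcal/mol, is lower than that for the acetyl member, 3.5 kcal/mol. Then its size. The blind forecast of 4.0 kcal/mol for the gap by which the isopropyl member would lie below the other, both barriers taken in electronic energy above the separated molecules at ωB97M-V/def2-TZVP//B3LYP-D3(BJ)/def2-SVP in the gas phase, came out 2.9 kcal/mol too small. In the calculation, the barrier in electronic energy above the separated molecules at ωB97M-V/def2-TZVP//B3LYP-D3(BJ)/def2-SVP in the gas phase of the isopropyl member lies 6.9 kcal/mol below that of the acetyl member.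

Now each member's transition state, bond by bond. Here by bond order is meant the Wiberg bond order in the IAO basis, at B3LYP-D3(BJ)/def2-SVP. Start at the atom that carries the changed group. The share of its change in bond order that C8-C4 has made at the transition state of the isopropyl member, 19%, is smaller than that at the transition state of the acetyl member, 25%. Then the methylene end C10, two bonds away from C8 through N3. The share of its change in bond order that C10-C5 has made at the transition state of the acetyl member, 22%, is larger than that at the transition state of the isopropyl member, 12%. At the transition state of the acetyl member, C8-C4 and C10-C5 are about equally far along. Next the mean of the two. The mean share of their change in bond order that the two forming bonds have made at the transition state of the isopropyl member, 15%, is smaller than that at the transition state of the acetyl member, 24%. Placed on the path, the transition state is early in both members.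

How evenly do the two new bonds change in each member? The synchronicity at the transition state of the acetyl member, 0.94, is larger than that at the transition state of the isopropyl member, 0.75. Next, the end of the step, at the five-membered product ring. The reaction energy in electronic energy between the separate, relaxed molecules of the two sides at ωB97M-V/def2-TZVP//B3LYP-D3(BJ)/def2-SVP in the gas phase for the acetyl member, -77.4 kcal/mol, is higher than that for the isopropyl member, -93.9 kcal/mol. One more pair of barriers. The barrier in electronic energy above the separated molecules at B3LYP-D3(BJ)/def2-SVP in the gas phase for the acetyl member, 0.6 kcal/mol, is higher than that for the isopropyl member, -6.8 kcal/mol.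

Does the barrier go along with the share of its change that C10-C5 has made at the transition state?

In this pair the lower barrier in electronic energy above the separated molecules at ωB97M-V/def2-TZVP//B3LYP-D3(BJ)/def2-SVP in the gas phase goes with the smaller share of its change in bond order that C10-C5 has made at the transition state.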